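Look at the groups that sit on the reacting atoms, and read them off the drawing of this step: `[H]/[N:2]=[C:7](N)\[C:8](O)=[C:1](\C)O>>C[C@:1]1(O)[C@@:7]2(N)[NH:2][C@:8]21O`. This step is classed by the bonds that change in it: a carbon-carbon bond forms, a carbon-nitrogen bond forms, a carbon-carbon double bond becomes a single bond and a carbon-nitrogen double bond becomes a single bond; the other members are steps that start from one molecule, taken from a public data set and computed anew, that share this pattern. Of a structure only the changing bonds, and which of them have an atom in common, decide on membership; 9 non-hydrogen atoms is the largest member's size. What is the reactant? It is one open chain of four atoms, N2, C7, C8 and C1, with two double bonds, one between N2 and C7 and one between C8 and C1. What does each of these atoms carry? N2 bears one hydrogen, C7 an amino group, C8 a hydroxyl group, and C1 a methyl group and a hydroxyl group. Which bonds change? C1-C7 is a new bond, and C8-N2 is a new bond. Each of them spans the chain across one atom: C1 reaches C7 past C8, and C8 reaches N2 past C7. C8-C1 drops to a single bond, and C7-N2 drops to a single bond. At the saddle point the reacting atoms form a ring of four atoms. And what do you have in the product? One molecule with two three-membered rings, one of C1, C7 and C8, the other of C7, C8 and N2, with C7 and C8 common to both. Each of these three carbon atoms now has four single bonds, and N2 is a ring nitrogen with its hydrogen. Barriers from the minimum at the reactant end of the path, in electronic energy, in the gas phase, on geometries optimised at B3LYP-D3(BJ)/def2-SVP. At B3LYP-D3(BJ)/def2-SVP this step's barrier is 89.8 kcal/mol, at ωB97M-V/def2-TZVP 90.8 kcal/mol: a move by +1.0 kcal/mol. The 91 steps of its class computed alike show -2.8 kcal/mol in the median for that change, eight of ten between -6.6 kcal/mol and +1.3 kcal/mol: this step lies inside that span. Here the allowance outweighs the class's median move, -2.8 kcal/mol; for a next step computed alike expect the barrier at ωB97M-V/def2-TZVP within 4.1 kcal/mol of its barrier at B3LYP-D3(BJ)/def2-SVP plus the class's median: eight of ten or more of the counted steps lay inside. Left as it stands, this step's 89.8 kcal/mol at B3LYP-D3(BJ)/def2-SVP lies 1.0 kcal/mol from its barrier at ωB97M-V/def2-TZVP; the sum with the median, 87.0 kcal/mol, is 3.8 kcal/mol off, within the allowance; on this step the median added makes the miss larger, not smaller. This step belongs to the 91 steps counted.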